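A: Two structures, `C[C:2]1=[CH:3][C@@H:7](c2ccncc2)[O:4]1` and `CC(=O)O[C@H:7]1[CH:3]=[C:2](C)[O:4]1`, with one change between them: the group on C7 is 4-pyridyl in one and acetoxy in the other.

B: Where does that group sit relative to the atoms that react?

A: Directly on one of them. C7 is bonded to O4 in the ring, and that bond breaks as the ring opens to `C[C:2](=[O:4])/[CH:3]=[CH:7]/c1ccncc1` and `C[C:2](=[O:4])/[CH:3]=[CH:7]/OC(C)=O`. O4-C2 rises to a double bond, C3-C7 rises to a double bond, and C2-C3 drops to a single bond.

B: The group stands on an atom that loses a bond. Does it change the barrier of the ring opening, and in which direction? Does it change how far O4-C7 has gone at the transition state, or what charge C7 carries there?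

A: Start with the barrier. Unless something else is named, an energy here is an electronic energy at ωB97M-V/def2-TZVP on geometries from B3LYP-D3(BJ)/def2-SVP in the gas phase, and a barrier is counted from the reactant at its lowest located minimum. In the calculation, going from the 4-pyridyl member to the acetoxy member lowers the barrier in electronic energy above the reactant at its lowest located minimum at ωB97M-V/def2-TZVP//B3LYP-D3(BJ)/def2-SVP in the gas phase by 3.5 kcal/mol, from 23.8 kcal/mol to 20.3 kcal/mol.

B: Now the transition states, one atom or bond at a time. The group stands on C7, and O4-C7 is the bond that breaks. How far has it come in each member?

A: By bond order is meant the Wiberg bond order in the IAO basis, by charge the IAO charge, at B3LYP-D3(BJ)/def2-SVP. For this bond, the share of its change in bond order that O4-C7 has made at the transition state of the 4-pyridyl member, 47%, and that at the transition state of the acetoxy member, 50%, are about the same.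

B: And C7 itself, the atom that bears the group? What charge does it carry at the transition state in each member?

A: On that atom, the charge on C7 at the transition state of the acetoxy member, 0.25 e, is more positive than that at the transition state of the 4-pyridyl member, 0.08 e.

B: What about O4, at the other end of the breaking bond?

A: The optimised structures show O4 with a charge of -0.44 e at the transition state of the 4-pyridyl member and O4 with a charge of -0.46 e at the transition state of the acetoxy member.

B: Where does each transition state stand along the path from ring to open chain?

A: The transition state is central in both members.

B: And where does the step end, once C3-C7 and O4-C2 are double bonds?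

A: For the two products, the reaction energy in electronic energy between the separate, relaxed molecules of the two sides at ωB97M-V/def2-TZVP//B3LYP-D3(BJ)/def2-SVP in the gas phase for the acetoxy member, -22.8 kcal/mol, is higher than that for the 4-pyridyl member, -25.9 kcal/mol.

B: How does the pair stand at the level used for the geometries?

A: The calculation has it that the barrier in electronic energy above the reactant at its lowest located minimum at B3LYP-D3(BJ)/def2-SVP in the gas phase for the acetoxy member, 17.2 kcal/mol, is lower than that for the 4-pyridyl member, 19.9 kcal/mol.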